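Which bonds change in `CC(=O)[N-:5]/[N+:1](C)=[N:2]/C1CC1.C[CH:9]=[CH2:6]>>CC(=O)[N:5]1[N:1](C)[N:2](C2CC2)[CH2:6][C@@H:9]1C`, what stands at the reacting atoms, what barrier do two kinds of calculation give for this step, and what is to be allowed for on a next step of its class?

As drawn, from left to right, this step is a 1,3-dipolar cycloaddition of an azimine to an alkene.

The bonds N2-C6 and N5-C9 have to form. N2-N1 drops to a single bond, C6-C9 drops to a single bond, and no bond breaks.

The azimine `CC(=O)[N-:5]/[N+:1](C)=[N:2]/C1CC1` is an open chain of three nitrogen atoms, N5, N1 and N2. N5, one end of the chain, carries a formal negative charge and an acetyl group. N1, the central atom, carries a formal positive charge and a methyl group, and it is joined to N5 by a single bond and to N2 by a double bond. N2, the other end of the chain, carries a cyclopropyl group, bound through one carbon of its three-membered ring.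

The alkene `C[CH:9]=[CH2:6]` is propene. C9 is its substituted end, with one hydrogen and the methyl group; C6 is its unsubstituted end, a methylene group with two hydrogens. The pairing as drawn puts the methyl-bearing C9 on the acetyl-bearing N5 and the methylene C6 on the cyclopropyl-bearing N2.

The product `CC(=O)[N:5]1[N:1](C)[N:2](C2CC2)[CH2:6][C@@H:9]1C` has a saturated five-membered ring of N5, N1, N2, C6 and C9: three nitrogen atoms in a row and two carbon atoms. The formal charges on N5 and N1 are gone. C9 now bears N5, the methyl group and a hydrogen, and it is a stereocentre drawn in one configuration.

Geometries from B3LYP-D3(BJ)/def2-SVP; on them electronic energies in the gas phase, barriers from the separated molecules. 13.7 kcal/mol at M06-2X/def2-TZVP, 12.9 kcal/mol at ωB97M-V/def2-TZVP: this step's barrier moves by -0.8 kcal/mol between the two. Eight of ten of the 154 steps of its class computed alike show a move between -1.4 kcal/mol and +0.2 kcal/mol, with a median of -0.6 kcal/mol: this step lies inside that span. A next step of this class computed alike: its barrier at M06-2X/def2-TZVP plus the class's median, give or take 0.8 kcal/mol, is what to expect at ωB97M-V/def2-TZVP: it held in eight of ten or more of these steps. This step's own sum, 13.1 kcal/mol, misses its barrier at ωB97M-V/def2-TZVP by 0.2 kcal/mol: within the allowance.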